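`C/[N+:4]([CH2-:7])=[CH:3]\C#N.N#CC[N:9]=[CH2:6]`

One group changes between these two reactions, and it sits on N9: you have cyanomethyl in one member and methoxymethyl in the other. Here is the cyanomethyl reaction as drawn: `C/[N+:4]([CH2-:7])=[CH:3]\C#N.N#CC[N:9]=[CH2:6]>>C[N:4]1[CH2:7][N:9](CC#N)[CH2:6][C@H:3]1C#N`. The methoxymethyl member swaps the imine `N#CC[N:9]=[CH2:6]` for the imine `COC[N:9]=[CH2:6]`, and the dipole `C/[N+:4]([CH2-:7])=[CH:3]\C#N` stays the same.

Where does the group sit relative to the reacting atoms? Read the labels. The dipole runs C3, N4, C7, with N4 in the middle, and the imine offers C6 and N9. C3-C6 forms, C7-N9 forms, and C3-N4 and C6-N9 each drop to a single bond. The product `CN1CN(CC#N)C[C@H]1C#N` holds a five-membered ring. So the varied group stands directly on an atom that gains a bond.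

That leaves you with three open questions. What happens to the barrier? What happens to the two new bonds at the transition state? And where does the step end?

Begin with the energies. What follows is electronic energy at ωB97M-V/def2-TZVP on geometries from B3LYP-D3(BJ)/def2-SVP in the gas phase, with each barrier counted from the separated molecules, wherever nothing else is named.

What does the swap do to the barrier? In the calculation, going from the cyanomethyl member to the methoxymethyl member raises the barrier in electronic energy above the separated molecules at ωB97M-V/def2-TZVP//B3LYP-D3(BJ)/def2-SVP in the gas phase by 1.3 kcal/mol, from -2.8 kcal/mol to -1.5 kcal/mol.

Now look inside each transition state. Charges are IAO charges and bond orders are Wiberg bond orders in the IAO basis, at B3LYP-D3(BJ)/def2-SVP. N9 carries the group. Start with C7-N9, then take C3-C6, and ask how the pair stands in each member. In the optimised structures, at the transition state of the cyanomethyl member, C3-C6 and C7-N9 are about equally far along, and C7-N9 and C3-C6 are about equally far along at the transition state of the methoxymethyl member.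

What about the reacting atoms and the progress of each bond, member against member? Here the two members are about the same in the share of its change in bond order that C3-C6 has made, the share of its change in bond order that C7-N9 has made, the charge on C3, the charge on C7, the charge on C6 and the charge on N9, all at the transition state.

And where on the path does the saddle point lie? The computed answer is that the transition state is early in both members.

Now the far end of the step. For the two products, the reaction energy in electronic energy between the separate, relaxed molecules of the two sides at ωB97M-V/def2-TZVP//B3LYP-D3(BJ)/def2-SVP in the gas phase for the cyanomethyl member, -57.3 kcal/mol, and that for the methoxymethyl member, -56.6 kcal/mol, are about the same.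

To close, read a barrier for the cyanomethyl member of -5.5 kcal/mol in electronic energy above the separated molecules at B3LYP-D3(BJ)/def2-SVP in the gas phase beside a barrier for the methoxymethyl member of -4.5 kcal/mol in electronic energy above the separated molecules at B3LYP-D3(BJ)/def2-SVP in the gas phase.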